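The case is `COC(OC)[C:2]([C-:8](C#N)[N+:4](C1CC1)=[CH2:1])=[O:5]>>COC(OC)[C:2]1=[C:8](C#N)[N:4](C2CC2)[CH2:1][O:5]1`. On the left, the reacting atoms form a chain, and each carries its own groups. C1 is a methylene end, double-bonded to N4, which bears the formal positive charge and a cyclopropyl group. N4 is joined to C8, which bears the formal negative charge and a cyano group. C8 is joined to C2, the carbonyl carbon, which carries O5 and a dimethoxymethyl group. C1-O5 forms and closes the ring. C2-O5 drops to a single bond, N4-C1 drops to a single bond, and C8-C2 rises to a double bond. The new ring in the drawn product has five atoms, and the product bears no formal charges.

The step drawn here, read from left to right, is a ring closure of an acyl azomethine ylide to a 4-oxazoline.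

How high is the saddle point between these two structures? In which kind of energy is that height stated, and from which minimum is it counted?

The answers need a convention: unless something else is named, an energy here is an electronic energy at ωB97M-V/def2-TZVP on geometries from B3LYP-D3(BJ)/def2-SVP in the gas phase and a barrier is counted from the reactant at its lowest located minimum. On this footing the calculation gives a barrier of 7.0 kcal/mol at ωB97M-V/def2-TZVP//B3LYP-D3(BJ)/def2-SVP in the gas phase, in electronic energy, above the reactant at its lowest located minimum.

Next, with zero-point energy, the step has a barrier of 7.3 kcal/mol at ωB97M-V/def2-TZVP//B3LYP-D3(BJ)/def2-SVP in the gas phase, in electronic energy with zero-point energy, above the reactant at its lowest located minimum. Stated as a shift, the barrier, counted from the reactant at its lowest located minimum, moves by 0.3 kcal/mol when electronic energy with zero-point energy takes the place of electronic energy at B3LYP-D3(BJ)/def2-SVP in the gas phase: the two values count as about the same.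

In enthalpy, the computed value is a barrier of 6.6 kcal/mol at ωB97M-V/def2-TZVP//B3LYP-D3(BJ)/def2-SVP in the gas phase, in enthalpy, above the reactant at its lowest located minimum. As a shift, the barrier, counted from the reactant at its lowest located minimum, moves by 0.4 kcal/mol when enthalpy takes the place of electronic energy at B3LYP-D3(BJ)/def2-SVP in the gas phase: the two values count as about the same.

The free energy of activation is the free energy of the saddle point, with the motion along the path left out, minus the free energy of the starting minimum.

For this step the calculation arrives at a barrier of 8.7 kcal/mol at ωB97M-V/def2-TZVP//B3LYP-D3(BJ)/def2-SVP in the gas phase, in free energy (harmonic, 1 atm), above the reactant at its lowest located minimum. As a shift, the barrier, counted from the reactant at its lowest located minimum, rises by 1.7 kcal/mol when free energy (harmonic, 1 atm) takes the place of electronic energy at B3LYP-D3(BJ)/def2-SVP in the gas phase.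

The treatment of low modes comes next, and with it the step shows a barrier of 8.1 kcal/mol at ωB97M-V/def2-TZVP//B3LYP-D3(BJ)/def2-SVP in the gas phase, in free energy (low modes after Grimme, 1 atm), above the reactant at its lowest located minimum. The matching shift reads differently: the barrier, counted from the reactant at its lowest located minimum, rises by 1.1 kcal/mol when free energy (low modes after Grimme, 1 atm) takes the place of electronic energy at B3LYP-D3(BJ)/def2-SVP in the gas phase.

A change of standard state brings a barrier of 8.7 kcal/mol at ωB97M-V/def2-TZVP//B3LYP-D3(BJ)/def2-SVP in the gas phase, in free energy (harmonic, 1 M), above the reactant at its lowest located minimum. With the low modes treated as before, the same change brings a barrier of 8.1 kcal/mol at ωB97M-V/def2-TZVP//B3LYP-D3(BJ)/def2-SVP in the gas phase, in free energy (low modes after Grimme, 1 M), above the reactant at its lowest located minimum.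

From where is the climb counted? Every value so far starts at the reactant in its lowest minimum. The minimum at the reactant end of the path is a starting point of its own, and from it the calculation has a barrier of 1.9 kcal/mol at ωB97M-V/def2-TZVP//B3LYP-D3(BJ)/def2-SVP in the gas phase, in electronic energy, above the minimum at the reactant end of the path.

Where does the step lead?

The ring closure has a reaction energy of -15.1 kcal/mol at ωB97M-V/def2-TZVP//B3LYP-D3(BJ)/def2-SVP in the gas phase, in electronic energy, between the minima at the two ends of the path.

The calculation also returns a reaction energy of -9.6 kcal/mol at B3LYP-D3(BJ)/def2-SVP in the gas phase, in electronic energy, between the minima at the two ends of the path.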